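Six atoms make up the ring at the saddle point of this step, and all of them but the hydrogens carry labels in the reaction as drawn: `[H]/[N:4]=[CH:6]/N(C)N[CH2:2][OH:7]>>CN(N[CH:2]=[O:7])[CH2:6][NH2:4]`. Going round that ring, one meets C6, H2, C2, O7, H7 and N4, and then C6 again.

I take the drawing as I take any scheme, asking what each end loses and gains. At one end of the chain sits C2, which bears H2 and also O7 with its hydrogen H7. At the other end sits C6, doubly bonded to N4. Between them lie two nitrogens, one of which bears the methyl group. Two bonds break, C2-H2 and O7-H7, and two form, C6-H2 and N4-H7. C2-O7 rises to a double bond and C6-N4 drops to a single bond. The oxygen end gives up both hydrogens and the carbon-nitrogen end takes them up in the same step.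

A drawing gets me this far and no further. How high is the barrier for this exchange? How much does that number differ from one level to another, and what becomes of the reaction energy?

The saddle point and the minima on both sides were optimised at B3LYP-D3(BJ)/def2-SVP. Every other level here is a single point on those geometries. The level is B3LYP-D3(BJ)/def2-SVP in the gas phase and the energies are given in electronic energy, unless something else is named; a barrier is counted from the minimum at the reactant end of the path. For the exchange of the two hydrogens, the calculation arrives at a barrier in electronic energy above the minimum at the reactant end of the path at B3LYP-D3(BJ)/def2-SVP in the gas phase that comes to 48.0 kcal/mol. Set beside that barrier stands a -2.0 kcal/mol reaction energy in electronic energy between the minima at the two ends of the path at B3LYP-D3(BJ)/def2-SVP in the gas phase.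

Now the same structures go to M06-2X/def2-TZVP, as a single point. This single point yields a barrier in electronic energy above the minimum at the reactant end of the path at M06-2X/def2-TZVP//B3LYP-D3(BJ)/def2-SVP in the gas phase that comes to 52.5 kcal/mol. Its second figure is a -2.1 kcal/mol reaction energy in electronic energy between the minima at the two ends of the path at M06-2X/def2-TZVP//B3LYP-D3(BJ)/def2-SVP in the gas phase. How far apart do these two levels put the barrier? In electronic energy in the gas phase, the change from B3LYP-D3(BJ)/def2-SVP to M06-2X/def2-TZVP//B3LYP-D3(BJ)/def2-SVP raises the barrier, counted from the minimum at the reactant end of the path, by 4.5 kcal/mol.

The third level is again a single point on the same structures. From this single point comes a barrier in electronic energy above the minimum at the reactant end of the path at ωB97M-V/def2-TZVP//B3LYP-D3(BJ)/def2-SVP in the gas phase that comes to 49.8 kcal/mol. Its companion figure is a -3.4 kcal/mol reaction energy in electronic energy between the minima at the two ends of the path at ωB97M-V/def2-TZVP//B3LYP-D3(BJ)/def2-SVP in the gas phase. And the gap to the level of the optimisation? In electronic energy in the gas phase, the change from B3LYP-D3(BJ)/def2-SVP to ωB97M-V/def2-TZVP//B3LYP-D3(BJ)/def2-SVP raises the barrier, counted from the minimum at the reactant end of the path, by 1.8 kcal/mol.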